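`C[N+:4]([C-:9](c1ccccc1F)[CH:7]=[CH2:3])=[CH2:5]>>C[N:4]1[C:9](c2ccccc2F)=[CH:7][CH2:3][CH2:5]1` and `C[N+:4]([C-:9](c1ccoc1)[CH:7]=[CH2:3])=[CH2:5]>>C[N:4]1[C:9](c2ccoc2)=[CH:7][CH2:3][CH2:5]1`.

One class holds both reactions shown: taken from left to right as drawn, either one is a 1,5-electrocyclisation of a C-vinyl azomethine ylide.

The single change between the two structures is the group on C9: the 2-fluorophenyl member carries a 2-fluorophenyl ring there, the 3-furyl member a 3-furyl ring. On the left-hand side of each reaction stands an open chain with two formal charges: N4 is positive, with a methyl group and a double bond to the methylene end C5, and C9 is negative. C9 is bonded to N4 and to C7, and C7 has a double bond to the terminal methylene C3. On the right-hand side stands a neutral molecule with a five-membered ring that holds one nitrogen. Its ring atoms are N4, C9, C7, C3 and C5. C5-C3 is the new bond, and it closes the ring. N4-C5 drops to a single bond, C7-C3 drops to a single bond, and C9-C7 rises to a double bond. The two formal charges are gone. The varied group sits directly on C9, an atom whose bonds change, on both sides: on the negative carbon of the chain at the left, on the ring carbon between N4 and C7 at the right.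

Either member's reaction energy is a difference between the reactant and the product, each at its lowest located minimum: right-hand side less left-hand side; at neither level is a structure relaxed again: reactants and products stand as optimised at B3LYP-D3(BJ)/def2-SVP; the four reaction energies are electronic energies, computed for the gas phase; lower means further towards the negative; at 1.0 kcal/mol or less apart, two reaction energies are too close to call.

For the reaction energy at B3LYP-D3(BJ)/def2-SVP the calculation returns -36.6 kcal/mol for the 2-fluorophenyl member and -38.4 kcal/mol for the 3-furyl member; the difference comes to 1.8 kcal/mol, and the lower value belongs to the 3-furyl member.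

The 2-fluorophenyl member has a reaction energy of -34.6 kcal/mol at B3LYP-D3(BJ)/def2-TZVP, the 3-furyl member one of -36.0 kcal/mol, so that the 3-furyl member lies 1.4 kcal/mol lower.

The difference, the 3-furyl member's reaction energy less the 2-fluorophenyl member's, is what a formal exchange would cost or give: the 3-furyl member's reaction forwards together with the 2-fluorophenyl member's backwards.

Putting B3LYP-D3(BJ)/def2-TZVP in place of B3LYP-D3(BJ)/def2-SVP shifts the 2-fluorophenyl member's reaction energy by +2.0 kcal/mol and the 3-furyl member's by +2.4 kcal/mol; the difference was -1.8 kcal/mol and becomes -1.4 kcal/mol: a change of 0.4 kcal/mol.

In this class, where 122 pairs of 78 reactions are counted, a reaction energy shifts by 2.8 kcal/mol in the median, a difference by 0.3 kcal/mol (sizes only); eight in ten differences change by 0.6 kcal/mol at most; a lower member is named at B3LYP-D3(BJ)/def2-SVP in 107 pairs; at B3LYP-D3(BJ)/def2-TZVP that member stays lower in 102, gives way in none, and the call is too close in 5; this pair is part of that count.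

On a further pair from this class, take the difference at B3LYP-D3(BJ)/def2-TZVP to be its value at B3LYP-D3(BJ)/def2-SVP: within 0.6 kcal/mol of that value eight times out of ten; of the 107 ranked pairs the ranking survives in 102; for a single reaction energy the median shift is 2.8 kcal/mol, two times the difference's 0.3 kcal/mol or more; agreement between the two settings is counted; the accuracy of either level is a separate matter.

This pair: a change of 0.4 kcal/mol in the difference, within the 0.6 kcal/mol that covers eight pairs in ten; at B3LYP-D3(BJ)/def2-SVP as at B3LYP-D3(BJ)/def2-TZVP, the lower reaction energy belongs to the 3-furyl member.

How often such an estimate holds was counted on some computed cases of the class; for further cases it may hold less often.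

The reaction energies are better taken from ωB97M-V/def2-TZVP, which on the same geometries gives -44.7 kcal/mol for the 2-fluorophenyl member and -46.4 kcal/mol for the 3-furyl member.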